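Let us put the step on the board: `CC[C:9](=O)[O:3]/[C:7](C)=[CH:5]\[C:2](C)=[N:1]\C>>CC[C:9](=O)[N:1](C)/[C:2](C)=[CH:5]\[C:7](C)=[O:3]`.

The forecaster thought that N1 would reach across the chain and attack the carbonyl carbon C9. It reasoned that O3 would then depart and that the electrons would relax through the chain.

Let us follow the atoms as drawn. C9 is the carbonyl carbon of the propanoyl group, and on the left it sits on O3. O3 is on C7, C7 carries a double bond to C5, C5 is joined to C2, and C2 carries a double bond to N1, which bears a methyl group. On the right C9 sits on N1. N1-C9 forms and O3-C9 breaks. C7-O3 rises to a double bond and C2-C5 rises to a double bond. N1-C2 drops to a single bond and C5-C7 drops to a single bond.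

The step drawn here, read from left to right, is a 1,5-shift of an acyl group from oxygen to nitrogen.

What would a person with only these drawings say about the height of the climb? The forecaster judged that an amide with a conjugated ketone would lie well below an enol ester with an imine. It reasoned that N1 should be no strong nucleophile and that O3 should leave easily because of conjugation into the forming carbonyl. The forecaster inferred a barrier in free energy from these points.

And the look of the transition state? The forecaster reasoned that the reaction would run downhill but would call for a substantial approach of N1 to C9 before O3 would let go. It expected a central transition state. The forecaster guessed a length for each of the two bonds at C9.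

Now to the calculation, and first to the convention: barriers are counted from the reactant at its lowest located minimum; unless something else is named they are given in free energy (harmonic, 1 atm), in the gas phase, at ωB97M-V/def2-TZVP//B3LYP-D3(BJ)/def2-SVP. For the step as a whole the calculation finds a reaction energy of -8.4 kcal/mol in free energy (harmonic, 1 atm) between the separate, relaxed molecules of the two sides at ωB97M-V/def2-TZVP//B3LYP-D3(BJ)/def2-SVP in the gas phase. For the climb itself it gives a 9.5 kcal/mol barrier in free energy (harmonic, 1 atm) above the reactant at its lowest located minimum at ωB97M-V/def2-TZVP//B3LYP-D3(BJ)/def2-SVP in the gas phase. The blind forecast of 25.0 kcal/mol for the barrier in free energy (harmonic, 1 atm) above the reactant at its lowest located minimum at ωB97M-V/def2-TZVP//B3LYP-D3(BJ)/def2-SVP in the gas phase lies 15.5 kcal/mol over the calculated value.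

We turn to the top of the climb. The optimised structure there carries a single imaginary frequency of 230i cm-1. N1-C9 makes up 85% of the stretching of the two forming and breaking bonds in the imaginary mode, and O3-C9 makes up 15% of the stretching of the two forming and breaking bonds in the imaginary mode.

On the nitrogen side we find N1-C9 at 1.41 Å at the product end of the path and N1-C9 at 1.88 Å at the transition state. The forecast of 1.90 Å for N1-C9 is 0.02 Å longer than the calculated value and counts as a hit.

On the oxygen side we find O3-C9 at 1.40 Å at the reactant end of the path and O3-C9 at 1.53 Å at the transition state. The forecast of 1.85 Å for O3-C9 is 0.32 Å longer than the calculated value.

For the electrons we need one more convention: the bond orders are of Wiberg's kind, in the IAO basis and the charges are IAO charges, at B3LYP-D3(BJ)/def2-SVP. Comparing two points of the path, we write down a charge of -0.29 e on N1 at the reactant end of the path and a charge of -0.19 e on N1 at the transition state. The same two points give a charge of -0.32 e on O3 at the reactant end of the path and a charge of -0.35 e on O3 at the transition state. At the carbonyl carbon we write a charge of 0.54 e on C9 at the reactant end of the path and a charge of 0.51 e on C9 at the transition state.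

Now the bonds themselves. At C9 the structure has a bond order of 0.44 for N1-C9 and a bond order of 0.71 for O3-C9. Along the chain it has a bond order of 1.18 for C2-C5 and a bond order of 1.22 for C7-O3. The other two bonds of the chain have a bond order of 1.65 for N1-C2 and a bond order of 1.54 for C5-C7.

How far have the two bonds at C9 come? N1-C9 has covered 36% of the way to its product bond order, and O3-C9 has covered 25% of the way to its product bond order. The two forming and breaking bonds have made 30% of their change in bond order on average. The blind forecast that the transition state would be central does not hold: the saddle point is early.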